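A: Take `[C@@:8](Oc1ccccc1)([O-:11])(OC(C)(C)C)[NH2+:3][C@@H](C1CCN(c2c3c([nH]cc3)ncn2)CC1)c1ccc(Cl)cc1.c1cc[nH:7][c:1](c1)=[O:4]>>C1CC([C@@H](c2ccc(Cl)cc2)[NH:3][C@:8](Oc2ccccc2)([OH:11])OC(C)(C)C)CCN1c1c2c(ncn1)[nH]cc2.c1cc[c:1]([n:7]c1)[OH:4]`. The forecaster's first thought was that the charge-separated substrate should be very poorly stabilised.

B: Before its reasoning, what does the drawing itself show?

A: On C8 sit O11, which carries the negative charge, N3, which carries the positive charge and H3, a tert-butoxy group and a phenoxy group. The pyridone, a six-membered ring, has H7 on N7 and O4 on C1. O11-H7 and H3-O4 form, while N3-H3 and N7-H7 break. O4-C1 falls to a single bond. In the products O11 bears the former H7, O4 bears the former H3, and the ring nitrogen N7 bears no hydrogen. As drawn, the step is a proton relay via 2-pyridone that turns a zwitterionic tetrahedral adduct into the neutral one.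

B: What height did the forecaster look for?

A: The forecaster reasoned that the alkoxide would be an extremely strong base and that the ammonium proton would be very acidic. It reasoned that neutralising both charges should release a lot of energy, even after paying for the tautomer change in the pyridone. It expected a very low barrier on those grounds.

B: And the two protons? Which bond did it picture as stretched the more?

A: The forecaster reasoned that the alkoxide would be the strongest driving group and would pull hard on H7, so N7-H7 should be clearly stretched. The forecaster argued that O4 would become basic only once N7 had lost its proton. It expected N3-H3 to be stretched only modestly, because the ammonium should be acidic and held close to O4.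

B: Then to the height. What kind of numbers do we have?

A: The origin of both geometries and energies is OrbMol v2, a neural network potential. The scale is gas-phase electronic energy, from the minimum on the reactant side, unless noted; in that minimum the molecules form a single complex. This step carries a -3.6 kcal/mol reaction energy between the path's two minima, with the products together as one complex. The calculation yields a barrier of 5.4 kcal/mol. The blind guess of 2.5 kcal/mol for the barrier came out 2.9 kcal/mol too low. The barrier rests on one initial conformer.

B: How far have the bonds changed at the saddle point?

A: Wiberg bond orders stem from GFN2-xTB. For the two new bonds to oxygen, the saddle point has a bond order of 0.50 for O11-H7 at the transition state and a bond order of 0.23 for H3-O4. For the two bonds at nitrogen, it has a bond order of 0.64 for N3-H3 and a bond order of 0.36 for N7-H7. The carbon-oxygen bonds at O11 and O4 have a bond order of 1.12 for C8-O11 and a bond order of 1.36 for O4-C1.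

B: What about the distances on the oxygen side?

A: H3-O4 at the saddle point, 1.43 Å, is longer than O11-H7, 1.15 Å. In the product, the computed structure has O11-H7 measuring 0.99 Å in the path's last minimum and an H3-O4 distance of 0.99 Å at the path's end.

B: Now N3-H3.

A: The reactant has N3-H3 of length 1.05 Å at the reactant end of the path, and the saddle point has N3-H3 of length 1.13 Å at the transition state. The guess of 1.12 Å for N3-H3 turned out 0.01 Å too short.

B: And N7-H7?

A: Here the reactant has an N7-H7 length of 1.05 Å at the reactant end of the path, and the saddle point has an N7-H7 distance of 1.35 Å in the transition structure. The forecast of 1.25 Å for N7-H7 was 0.10 Å too short. The potential was fitted to ωB97M-V in def2-TZVPD. One shift fitted to DFT on similar steps lowered the energy of the saddle point by three tenths of a kcal/mol.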